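`Fc1cc(F)cc(/[N:3]=[CH:8]/[C:6](C(F)(F)F)=[N+:4]=[N-:1])c1`

Take the groups on the reacting atoms first. N3 carries a difluorophenyl ring, C8 carries one hydrogen, and C6 carries the trifluoromethyl group. The diazo unit also sits on C6, with N4 attached to C6 and N1 at the far end. So you can read the chain as N3, C8, C6, N4, N1. Here is the step as drawn: `Fc1cc(F)cc(/[N:3]=[CH:8]/[C:6](C(F)(F)F)=[N+:4]=[N-:1])c1>>Fc1cc(F)cc(-[n:3]2[n:1][n:4][c:6](C(F)(F)F)[cH:8]2)c1`.

As drawn, from left to right, this step is a ring closure of an alpha-diazoimine to a 1,2,3-triazole.

Which bond has to form? Only N3-N1 is new, and no bond breaks. The product holds a five-membered ring of three nitrogens and two carbons.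

What might these groups do to the closure? The forecaster reasoned that the difluorophenyl ring should weaken the lone pair of N3 as a donor and raise the barrier. It reasoned that the trifluoromethyl group should make N1 a better acceptor, and it thought that the same group should also stabilize the open diazo form. The forecaster expected a strong driving force toward the stable ring, and it inferred a long forming bond at the transition state.

Now go to the transition state. How long is the forming bond? The optimised structure has an N3-N1 distance of 2.31 Å at the transition state, and the closed ring has an N3-N1 distance of 1.36 Å at the product end of the path. The blind forecast of 2.00 Å for N3-N1 at the transition state proved 0.31 Å too short.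

How far has that bond come? You need one definition for this: by bond order is meant the Wiberg bond order in the IAO basis, by charge the IAO charge, at B3LYP-D3(BJ)/def2-SVP. The calculation has N3-N1 with a bond order of 0.28 at the transition state, and N3-N1 has made 20% of its change in bond order. The transition state is early.

What about the rest of the chain? The same structure shows C8-C6 with a bond order of 1.20 at the transition state, N3-C8 with a bond order of 1.67 and N4-N1 with a bond order of 2.27.

How high is the barrier? One convention comes first: unless something else is named, an energy here is a free energy (low modes after Grimme, 1 atm) at ωB97M-V/def2-TZVP on geometries from B3LYP-D3(BJ)/def2-SVP in the gas phase and a barrier is counted from the reactant at its lowest located minimum. For this closure the calculation arrives at a 9.3 kcal/mol barrier at ωB97M-V/def2-TZVP//B3LYP-D3(BJ)/def2-SVP in the gas phase, in free energy (low modes after Grimme, 1 atm), above the reactant at its lowest located minimum. The blind forecast of 17.0 kcal/mol for the barrier in free energy (low modes after Grimme, 1 atm) above the reactant at its lowest located minimum at ωB97M-V/def2-TZVP//B3LYP-D3(BJ)/def2-SVP in the gas phase proved 7.7 kcal/mol too high.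

And where does the step end? It ends with a reaction energy of -19.6 kcal/mol at ωB97M-V/def2-TZVP//B3LYP-D3(BJ)/def2-SVP in the gas phase, in free energy (low modes after Grimme, 1 atm), between the reactant and the product, each at its lowest located minimum.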